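In `FC(F)(F)O/[CH:4]=[CH:8]/[CH2:5][O:9][C:6](C(F)(F)F)=[NH:3]>>FC(F)(F)O[C@H:4]([NH:3][C:6](C(F)(F)F)=[O:9])[CH:8]=[CH2:5]`, a trifluoromethoxy group sits on C4, which is joined by the double bond to C8. C8 leads on to the methylene carbon C5, and C5 carries O9. A trifluoromethyl group sits on C6, the carbon between O9 and N3. As drawn, from left to right, this step is a [3,3]-sigmatropic rearrangement of an allylic imidate to an amide (the Overman type). N3-C4 forms and O9-C5 breaks. C6-O9 rises to a double bond and N3-C6 drops to a single bond, and C5-C8 rises to a double bond and C8-C4 drops to a single bond. At the saddle point the reacting atoms form a ring of six atoms, a chair.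

From the structures one would expect the barrier to come from a strong carbon-oxygen single bond that has to break and from partial charge separation at the saddle point. Negative character should gather on the nitrogen and positive character on the allyl fragment. The forecaster reasoned that the trifluoromethyl group on C6 would make N3 a poorer nucleophile and raise the barrier slightly. The forecaster judged that the trifluoromethoxy group on C4 would donate weakly to positive charge there, that its inductive withdrawal would largely cancel this and that enol ether conjugation would be lost. The forecaster expected a downhill step because the amide should be more stable than the imidate. Enol ether conjugation in the reactant and the less substituted terminal alkene in the product should work against this.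

Here the level is ωB97M-V/def2-TZVP//B3LYP-D3(BJ)/def2-SVP in the gas phase, energies are told in electronic energy and a barrier is measured from the reactant at its lowest located minimum, save where something else is named. The calculation gives a 36.3 kcal/mol barrier at ωB97M-V/def2-TZVP//B3LYP-D3(BJ)/def2-SVP in the gas phase, in electronic energy, above the reactant at its lowest located minimum. As for the climb, the blind forecast of 28.0 kcal/mol for the barrier in electronic energy above the reactant at its lowest located minimum at ωB97M-V/def2-TZVP//B3LYP-D3(BJ)/def2-SVP in the gas phase turned out 8.3 kcal/mol too low. Counting from the end of the path itself yields a 36.3 kcal/mol barrier at ωB97M-V/def2-TZVP//B3LYP-D3(BJ)/def2-SVP in the gas phase, in electronic energy, above the minimum at the reactant end of the path.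

Other methods can be applied to the same structures. Level after level on the same structures (the saddle point and the minima on both sides, from B3LYP-D3(BJ)/def2-SVP), the barrier in electronic energy above the reactant at its lowest located minimum in the gas phase reads 31.6 kcal/mol at B3LYP-D3(BJ)/def2-SVP, 30.5 kcal/mol at B3LYP-D3(BJ)/6-31G(d), 38.5 kcal/mol at M06-2X/def2-TZVP, 38.1 kcal/mol at ωB97X-D/def2-SVP and 36.3 kcal/mol at ωB97M-V/def2-TZVP. Staying with the functional of the geometries, with B3LYP-D3(BJ)/def2-SVP as the reference, B3LYP-D3(BJ)/6-31G(d)//B3LYP-D3(BJ)/def2-SVP gives a barrier, counted from the reactant at its lowest located minimum, that is 1.1 kcal/mol lower, in electronic energy in the gas phase. Among the other functionals, with B3LYP-D3(BJ)/def2-SVP as the reference, M06-2X/def2-TZVP//B3LYP-D3(BJ)/def2-SVP gives a barrier, counted from the reactant at its lowest located minimum, that is 6.9 kcal/mol higher, in electronic energy in the gas phase, and with B3LYP-D3(BJ)/def2-SVP as the reference, ωB97X-D/def2-SVP//B3LYP-D3(BJ)/def2-SVP gives a barrier, counted from the reactant at its lowest located minimum, that is 6.5 kcal/mol higher, in electronic energy in the gas phase.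

Continuum models enter last. At B3LYP-D3(BJ)/def2-SVP, in electronic energy, a conductor-like polarizable continuum model of toluene in place of the gas phase lowers the barrier, counted from the reactant at its lowest located minimum, by 1.8 kcal/mol, and at B3LYP-D3(BJ)/def2-SVP, in electronic energy, the SMD (solvation model based on density) continuum model of toluene in place of the gas phase lowers the barrier, counted from the reactant at its lowest located minimum, by 1.7 kcal/mol. With the second solvent, at B3LYP-D3(BJ)/def2-SVP, in electronic energy, a conductor-like polarizable continuum model of acetonitrile in place of the gas phase lowers the barrier, counted from the reactant at its lowest located minimum, by 3.4 kcal/mol, and at B3LYP-D3(BJ)/def2-SVP, in electronic energy, the SMD (solvation model based on density) continuum model of acetonitrile in place of the gas phase lowers the barrier, counted from the reactant at its lowest located minimum, by 3.8 kcal/mol.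

The step shows a -18.4 kcal/mol reaction energy at ωB97M-V/def2-TZVP//B3LYP-D3(BJ)/def2-SVP in the gas phase, in electronic energy, between the reactant and the product, each at its lowest located minimum. The path shows a -12.7 kcal/mol reaction energy at ωB97M-V/def2-TZVP//B3LYP-D3(BJ)/def2-SVP in the gas phase, in electronic energy, between the minima at the two ends of the path. The same path shows a -15.1 kcal/mol reaction energy at B3LYP-D3(BJ)/def2-SVP in the gas phase, in electronic energy, between the minima at the two ends of the path. The blind forecast of -17.0 kcal/mol for the reaction energy in electronic energy between the reactant and the product, each at its lowest located minimum at ωB97M-V/def2-TZVP//B3LYP-D3(BJ)/def2-SVP in the gas phase turned out 1.4 kcal/mol too high, which counts as a hit.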